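`C/[C:8](O)=[CH:7]\[CH:2]=O`

C8-H2 has to be made and C2-H2 has to be broken in the reaction as drawn, `C/[C:8](O)=[CH:7]\[CH:2]=O>>C[C@@H:8](O)[CH:7]=[C:2]=O`. What changes in this step is this: a carbon-hydrogen bond forms, a carbon-hydrogen bond breaks, a carbon-carbon single bond becomes a double bond and a carbon-carbon double bond becomes a single bond; the class of this step holds steps that start from one molecule, taken from a public data set and computed anew, that share one pattern of such changes with it. The class takes in which changing bonds share an atom and leaves out all else in a structure; in size the members go up to 8 non-hydrogen atoms. The reactant is a chain of four carbons, an enol and an aldehyde in one molecule. C8 carries a methyl group and a hydroxyl group and is double-bonded to C7; C7 carries one hydrogen and is singly bonded to C2; C2 is the aldehyde carbon, with its doubly bonded oxygen and H2. The double bond C8-C7 is drawn with the methyl group and C2 on the same side, and the hydroxyl group across from C2. H2 leaves C2 and arrives on C8, two atoms along the chain, with C7 between them. C8-C7 drops to a single bond and C2-C7 rises to a double bond. At the saddle point the reacting atoms C8, C7, C2 and H2 form a ring of four atoms. The product is a ketene: the new C2-C7 double bond stands beside the carbon-oxygen double bond at C2, and C2 bears no hydrogen. C8, now bonded to the former H2 besides its methyl and hydroxyl groups, is a stereocentre, drawn as one configuration. Geometries from B3LYP-D3(BJ)/def2-SVP; on them electronic energies in the gas phase, barriers from the minimum at the reactant end of the path. At B3LYP-D3(BJ)/def2-SVP this step's barrier is 60.1 kcal/mol, at ωB97M-V/def2-TZVP 62.0 kcal/mol: a move by +1.9 kcal/mol. The 194 steps of its class computed alike show +2.6 kcal/mol in the median for that change, eight of ten between +1.6 kcal/mol and +4.5 kcal/mol: this step lies inside that span. Add the class's median to a barrier at B3LYP-D3(BJ)/def2-SVP: in eight of ten or more of these steps the sum lay within 1.9 kcal/mol of the barrier at ωB97M-V/def2-TZVP; on a next step of the class allow for as much. Left as it stands, this step's 60.1 kcal/mol at B3LYP-D3(BJ)/def2-SVP lies 1.9 kcal/mol from its barrier at ωB97M-V/def2-TZVP; adding the median gives 62.7 kcal/mol and leaves 0.7 kcal/mol: within the allowance. This step belongs to the 194 steps counted.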